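Two new bonds have to be made in `Clc1ccc([C:7]#[N+:2][S-:5])cc1.c1coc([C:6]#[CH:3])n1>>Clc1ccc(-[c:7]2[n:2][s:5][c:6](-c3ncco3)[cH:3]2)cc1`, C7-C3 and S5-C6, and none of the drawn bonds has to be broken outright. As drawn, from left to right, this step is a 1,3-dipolar cycloaddition of a nitrile sulfide to an alkyne. The nitrile sulfide is a chain of three atoms: C7 is triple-bonded to N2, and N2 is singly bonded to S5. As drawn, N2 carries a formal positive charge and S5 a formal negative charge. C7 bears a chlorophenyl group, with the chlorine para to the ring carbon joined to C7. The alkyne has its triple bond between C3 and C6. C3 is the terminal carbon and bears a hydrogen. C6 bears an oxazole ring, joined through the ring carbon that stands between the ring nitrogen and the ring oxygen, so that this nitrogen and this oxygen each lie two bonds from C6. The two ends of the chain, C7 and S5, are the atoms that take up the alkyne carbons. C7 joins C3, the carbon with the hydrogen, and S5 joins C6, the carbon with the oxazole ring. N2 and S5 stay joined to each other, and the alkyne carbons stay joined as well. The product is an isothiazole, a five-membered ring with sulfur and nitrogen as neighbours. Going round this ring, the atoms run C7, N2, S5, C6, C3. C7-N2, triple as drawn in the nitrile sulfide, and C3-C6, triple as drawn in the alkyne, both end up as bonds of this ring. The chlorophenyl group stays on C7 and the oxazole ring stays on C6, while the hydrogen stays on C3, the ring carbon between them. The formal charges on N2 and S5 are absent from the product, which is neutral as drawn. The bonds inside the chlorophenyl group and inside the oxazole ring stand as drawn on both sides of the arrow. Counted from the complex of the two partners, the energies are electronic, at B3LYP-D3(BJ)/def2-SVP in the gas phase; how far a bond has come is measured by the share made of its change in Wiberg bond order from end to end of the path. This step's barrier is 14.4 kcal/mol and its reaction energy -75.6 kcal/mol. The saddle point has C7-C3 at 2.40 Å (bond order 0.19) and S5-C6 at 2.68 Å (bond order 0.20). 16%: so far, on the mean, the two forming bonds have come at the saddle point; over 205 steps of the class, computed alike, the median is 18%, and the middle eight tenths run from 16% to 20%: this step lies at the lower edge of that span, within a point of its end. Up to a reaction energy of -75.4 kcal/mol, their median, these steps make up the more downhill half, with saddle points at a median of 17%; the other half at 19%: in this class the bonds have come less far at the saddle points of the more downhill steps; this step is of the more downhill half. Beside two other classes computed alike, from the most downhill on, each with its median reaction energy and the median of how far the bonds have come at its saddle points: this step's own class, 205 steps: -75.4 kcal/mol, 18%; 165 steps of the kind a hetero-Diels-Alder reaction of a heterodiene with an alkene: -29.0 kcal/mol, 35%; 408 steps of the kind a cheletropic loss of sulfur dioxide from a 3-sulfolene to a diene: +1.1 kcal/mol, 54%. Eight of ten or more of the steps of this step's class keep within 2 points of its median; allow for as much on a next step of the class; less far the more downhill that next step is. This step's reaction energy is better taken from ωB97M-V/def2-TZVP, which on the same geometries gives -84.2 kcal/mol. At ωB97M-V/def2-TZVP the median reaction energy for this step's class would be about -83 kcal/mol in place of -75.4 kcal/mol. At ωB97M-V/def2-TZVP the median reaction energy for the cheletropic loss of sulfur dioxide from a 3-sulfolene to a diene would be about +14 kcal/mol in place of +1.1 kcal/mol.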